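Student: How close can a forecast made from the drawing alone come to the barrier and the transition state of this step?

Tutor: Begin with what the forecaster could see: the structures of both sides, the bonds marked to change, the level, the medium and the question. It could see no number of the calculation. Here is the step as drawn: `COC(=O)OC/[C:4]([CH2:3]OC(=O)OC)=[O+:5]/[O-:7]>>COC(=O)OC/[C:4](=[CH:3]/OC(=O)OC)[O:5][OH:7]`. The step drawn here, read from left to right, is a 1,4-shift of a hydrogen from the syn alkyl group of a carbonyl oxide to its end oxygen.

Read the left side atom by atom. C4 is double-bonded to O5, which carries the formal positive charge, and O5 is joined to O7, which carries the formal negative charge. C3 is bonded to C4, holds H3 and bears the oxygen of a methyl carbonate group. The other substituent on C4 is a methylene end with a second methyl carbonate group. On the right side O7 holds the former H3, so H3-O7 forms and H3-C3 breaks. C3-C4 rises to a double bond, and C4-O5 drops to a single bond. Both formal charges are gone on the right.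

The forecaster reasoned that the carbonate oxygen on C3 would weaken the bond to H3. It mistook O7 for the electrophilic end, which in a carbonyl oxide is the carbon, and reasoned from this that the transfer would have hydride-like character toward O7, so the carbonate oxygen should also ease the electron deficiency that would then develop at C3. On that reasoning, both effects should lower the barrier against a simple alkyl group. The forecaster argued that a carbonate oxygen would donate less than a plain ether oxygen, so the lowering should be limited. The forecaster expected the methylene group on C4 to withdraw a little by induction and to nudge the barrier up. On balance the forecaster guessed a barrier somewhat below that of a plain alkyl-substituted carbonyl oxide. The forecaster assumed a fairly synchronous transfer, and it expected H3 to sit roughly midway between C3 and O7. From that picture the forecaster guessed a length for H3-C3 and a length for H3-O7, and it judged that the transition state would be central.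

Now to the calculation. On the energies, barriers are counted from the reactant at its lowest located minimum; unless something else is named they are given in electronic energy with zero-point energy, in the gas phase, at M06-2X/def2-TZVP//B3LYP-D3(BJ)/def2-SVP. The saddle point of this path has a single imaginary frequency of 1586i cm-1. Of the stretching of the two forming and breaking bonds in the imaginary mode, H3-O7 makes up 56%. The climb to that saddle point comes out as a barrier of 22.7 kcal/mol in electronic energy with zero-point energy above the reactant at its lowest located minimum at M06-2X/def2-TZVP//B3LYP-D3(BJ)/def2-SVP in the gas phase. The blind forecast of 16.0 kcal/mol for the barrier in electronic energy with zero-point energy above the reactant at its lowest located minimum at M06-2X/def2-TZVP//B3LYP-D3(BJ)/def2-SVP in the gas phase was 6.7 kcal/mol too low. Over the whole step the calculation has a -22.0 kcal/mol reaction energy in electronic energy with zero-point energy between the separate, relaxed molecules of the two sides at M06-2X/def2-TZVP//B3LYP-D3(BJ)/def2-SVP in the gas phase.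

Next comes the geometry of the transfer. The breaking bond shows an H3-C3 distance of 1.10 Å at the reactant end of the path, then an H3-C3 distance of 1.38 Å at the transition state. The forecast of 1.30 Å for H3-C3 was 0.08 Å too short, which counts as a hit. For the forming bond, the path holds an H3-O7 distance of 0.97 Å at the product end of the path and an H3-O7 distance of 1.31 Å at the transition state. The forecast of 1.26 Å for H3-O7 was 0.05 Å too short, which counts as a hit.

That leaves the look of the saddle point. Here by bond order is meant the Wiberg bond order in the IAO basis, by charge the IAO charge, at B3LYP-D3(BJ)/def2-SVP. The computed structure has H3-C3 with a bond order of 0.46 at the transition state and H3-O7 with a bond order of 0.42. Along the backbone of the unit stand C3-C4 with a bond order of 1.24 and C4-O5 with a bond order of 1.34. H3-C3 has covered 50% of the way to its product bond order, and H3-O7 has covered 48% of the way to its product bond order. On average the two forming and breaking bonds stand at 49% of their change in bond order. For the pair, the calculation has a synchronicity of 0.98 at the transition state, and at the transition state, H3-C3 and H3-O7 are about equally far along. Seen over the whole path, along the path the bonds change in one stage. The blind forecast that the transition state would be central holds: the saddle point is central.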